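`C[C:6]([CH3:7])=[C:8](C)[CH-:3][N+:2]#[C:1]C#N>>C[C:6](=[CH2:7])/[C:8](C)=[CH:3]\[N:2]=[CH:1]\C#N`

`C[C:6]([CH3:7])=[C:8](C)[CH-:3][N+:2]#[C:1]C1OCCO1>>C[C:6](=[CH2:7])/[C:8](C)=[CH:3]\[N:2]=[CH:1]\C1OCCO1`

One class holds both reactions shown: taken from left to right as drawn, either one is a [1,6] shift of hydrogen from a methyl group, cis to the dipole on the far carbon of the vinyl group, to the nitrile carbon of a C-vinyl nitrile ylide, giving a 2-azatriene.

Both reactions share one reacting chain, running from the methyl carbon C7 through C6, C8, C3 and N2 to C1, and one migrating atom, H7. The left-hand side of the cyano member and that of the 1,3-dioxolan-2-yl member each hold a nitrile ylide: C3 bears a formal negative charge, N2 a formal positive charge, and the carbon-nitrogen triple bond ends at C1. The right-hand side of each holds a neutral chain with no formal charges, and the carbon-nitrogen triple bond stands there as a double bond. H7-C1 is a new bond on the right-hand side, and H7-C7 is lost. C7-C6 rises to a double bond, C8-C3 rises to a double bond, and C6-C8 drops to a single bond. One group differs between the two members. In the cyano member C1 bears a cyano group; in the 1,3-dioxolan-2-yl member C1 bears a five-membered ring with two oxygens, joined through the ring carbon that lies between them. On both sides of each reaction this group sits directly on C1, an atom whose bonds change.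

Either member's reaction energy is a difference between the reactant and the product, each at its lowest located minimum: right-hand side less left-hand side; a difference of 1.0 kcal/mol or less is too close to call; above that, the lower reaction energy is the more negative or less positive one; the reaction energies compared come from the single level B3LYP-D3(BJ)/def2-SVP, for the gas phase; the four numbers rest on the structures optimised at B3LYP-D3(BJ)/def2-SVP, on which the harmonic frequencies are computed at the same level; in the free energies the temperature is 298.15 K and each molecule is an ideal gas at 1 atm.

The reaction energies in electronic energy are -20.3 kcal/mol (the cyano member) and -21.1 kcal/mol (the 1,3-dioxolan-2-yl member); neither is named as the lower, since 0.8 kcal/mol is too close to call.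

The cyano member's reaction energy in free energy amounts to -18.0 kcal/mol, the 1,3-dioxolan-2-yl member's to -19.2 kcal/mol; the two differ by 1.2 kcal/mol, with the 1,3-dioxolan-2-yl member the lower.

The difference, the 1,3-dioxolan-2-yl member's reaction energy less the cyano member's, is itself a reaction energy: that of a formal exchange, the 1,3-dioxolan-2-yl member's reaction run forwards and the cyano member's run backwards.

On going from electronic energy to free energy the reaction energy of the cyano member shifts by +2.3 kcal/mol, the one of the 1,3-dioxolan-2-yl member by +1.9 kcal/mol: the difference goes from -0.8 kcal/mol to -1.2 kcal/mol, a change of 0.4 kcal/mol.

From 113 reactions of this class 123 pairs were formed and counted: the median shift of a reaction energy is 2.1 kcal/mol in size, the median change of a difference 0.5 kcal/mol; eight in ten differences change by 1.0 kcal/mol or less; a lower member is named in electronic energy in 88 pairs; in free energy that member stays lower in 78, gives way in none, and the call is too close in 10; this pair is one of the pairs counted for the class.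

Looking ahead to the next pair of this class, the difference in free energy can be put equal to the one in electronic energy, a rule that is off by 1.0 kcal/mol or less eight times out of ten; the ranking is kept in 78 of 88 ranked pairs; for a single reaction energy the median shift is 2.1 kcal/mol: at least twice a difference's 0.5 kcal/mol; the 1.0 kcal/mol reflects how the differences scatter, not how accurate the harmonic treatment is.

Carried over unchanged, this pair's difference would be off by 0.4 kcal/mol, within the 1.0 kcal/mol allowed; in electronic energy no lower member can be named, while in free energy the 1,3-dioxolan-2-yl member lies lower.

How often such an estimate holds was counted on some computed cases of the class; for further cases it may hold less often.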